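The forecaster in this case could see the structures, the bonds that change, the level and the medium; it could see no barrier, no length and no bond order from the calculation. The reaction as drawn is `c12c(CCc3c(cc(Cl)cc3)[C@@]32[C@H]2C[N:1](C)C[C@@H]32)cccc1.N(C)C(=O)[CH2:5][Cl:2]>>CNC(=O)[CH2:5][N@@+:1]1(C)C[C@@H]2[C@H](C1)[C@@]21c2ccccc2CCc2ccc(Cl)cc21.[Cl-:2]`. The change drawn is a halide displacement at carbon by a tertiary amine. In the substrate, N1 is a ring nitrogen bonded to three carbons, one of them a methyl carbon. In the chloroacetamide, C5 is a methylene carbon bonded to the amide carbonyl carbon and to Cl2. N1-C5 forms and C5-Cl2 breaks, so two neutral reactants give a cationic product and a chloride ion.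

The forecaster reasoned that this step creates charge with nothing to stabilise it, and it judged the step difficult on that account. It reasoned that several features would lower the barrier. The forecaster argued that the lone pair on N1 would be exposed. It expected the amide carbonyl next to C5 to stabilise the transition state through its low-lying acceptor orbital. It also expected the amide hydrogen to turn toward Cl2 and hold the developing negative charge. The forecaster assumed that joining two molecules would add a free-energy cost to the electronic barrier. For the geometry, the forecaster reasoned that separating charge would stretch C5-Cl2 beyond its normal length. It thought that help from the amide hydrogen would favour this stretching. It expected N1-C5 to be fairly advanced at the saddle point but longer than a finished bond.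

Both geometries and energies are those of OrbMol v2 (a neural network potential). Barriers count from the separate molecules, as gas-phase free energy (298 K, 1 atm, low modes after Grimme), except where stated. The calculation gives a 33.2 kcal/mol barrier. The blind guess of 25.0 kcal/mol for the barrier ended up 8.2 kcal/mol too low. The barrier comes from one initial conformer.

Wiberg bond orders and charges were computed with GFN2-xTB. The two changing bonds carry an N1-C5 bond order of 0.37 at the saddle point and a C5-Cl2 bond order of 0.49. The computed geometry shows N1-C5-Cl2 at 171° at the saddle point.

Now the distances. For the carbon-chlorine bond, the computed geometries have C5-Cl2 at 1.79 Å at the path's reactant end and C5-Cl2 at 2.32 Å at the transition state. The forecast of 2.35 Å for C5-Cl2 proved 0.03 Å too long. Turning to the nitrogen, the computed structures have an N1-C5 separation of 1.50 Å at the path's end and N1-C5 at 2.01 Å at the transition state. The guess of 2.02 Å for N1-C5 came out 0.01 Å too long. The potential was fitted to ωB97M-V in def2-TZVPD.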